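Student: If a paper quotes one barrier for this rearrangement, how firmly is that number tied to the level it was obtained at?

Tutor: Start with the bonds. In `CC(C)[C@@H:7]([O:6][CH:2]=[CH2:8])[CH:1]=[CH2:3]` one new bond, C8-C3, forms between the two terminal methylene carbons, and one bond, O6-C7, breaks. The rest of the skeleton adjusts around these two. C2-O6 rises to a double bond, which gives the aldehyde group of `CC(C)/[CH:7]=[CH:1]\[CH2:3][CH2:8][CH:2]=[O:6]`. C7-C1 rises to a double bond as well. C8-C2 drops to a single bond, and C1-C3 drops to a single bond. At the saddle point the reacting atoms form a ring of six atoms, in a chair shape. That saddle point and the minima on both sides of it were optimised at B3LYP-D3(BJ)/def2-SVP; every other level here is a single point on those structures.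

Now your question splits into smaller ones. What does each change of level do to the barrier, and in which direction? What part does the dispersion term play? To speak of energies we need a convention: unless something else is named, an energy here is an electronic energy at B3LYP-D3(BJ)/def2-SVP in the gas phase, and a barrier is counted from the reactant at its lowest located minimum.

Take the dispersion term to begin with: at B3LYP-D3(BJ)/def2-SVP, in electronic energy, the D3(BJ) dispersion term lowers the barrier, counted from the reactant at its lowest located minimum, by 2.5 kcal/mol. Next, keeping the same name but changing the basis set, going from B3LYP-D3(BJ)/def2-SVP to B3LYP-D3(BJ)/def2-TZVP//B3LYP-D3(BJ)/def2-SVP, in electronic energy in the gas phase, lowers the barrier, counted from the reactant at its lowest located minimum, by 1.2 kcal/mol. Then comes a change of name: going from B3LYP-D3(BJ)/def2-SVP to M06-2X/def2-TZVP//B3LYP-D3(BJ)/def2-SVP, in electronic energy in the gas phase, raises the barrier, counted from the reactant at its lowest located minimum, by 6.5 kcal/mol. For the remaining level, going from B3LYP-D3(BJ)/def2-SVP to ωB97X-D/def2-SVP//B3LYP-D3(BJ)/def2-SVP, in electronic energy in the gas phase, raises the barrier, counted from the reactant at its lowest located minimum, by 7.0 kcal/mol.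

With the shifts in hand, how high is the barrier itself in each case? In the same spirit, with the saddle point and the minima on both sides kept as optimised at B3LYP-D3(BJ)/def2-SVP, the barrier in electronic energy above the reactant at its lowest located minimum in the gas phase comes to 27.0 kcal/mol at B3LYP-D3(BJ)/def2-SVP, 29.5 kcal/mol at B3LYP/def2-SVP, 25.8 kcal/mol at B3LYP-D3(BJ)/def2-TZVP, 33.5 kcal/mol at M06-2X/def2-TZVP and 34.0 kcal/mol at ωB97X-D/def2-SVP.

And what of the energy of the whole step, from the vinyl ether to the aldehyde? For the geometry's own level the calculation finds a reaction energy in electronic energy between the separate, relaxed molecules of the two sides at B3LYP-D3(BJ)/def2-SVP in the gas phase that comes to -17.2 kcal/mol. The single point beside it has a reaction energy in electronic energy between the separate, relaxed molecules of the two sides at B3LYP/def2-SVP//B3LYP-D3(BJ)/def2-SVP in the gas phase that comes to -17.6 kcal/mol. After that we meet a reaction energy in electronic energy between the separate, relaxed molecules of the two sides at B3LYP-D3(BJ)/def2-TZVP//B3LYP-D3(BJ)/def2-SVP in the gas phase that comes to -16.6 kcal/mol. The next entry is a reaction energy in electronic energy between the separate, relaxed molecules of the two sides at M06-2X/def2-TZVP//B3LYP-D3(BJ)/def2-SVP in the gas phase that comes to -14.4 kcal/mol. The series closes with a reaction energy in electronic energy between the separate, relaxed molecules of the two sides at ωB97X-D/def2-SVP//B3LYP-D3(BJ)/def2-SVP in the gas phase that comes to -18.4 kcal/mol.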